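The forecaster's first thought, as I retell it: the forecaster pictured a three-atom partner closing onto a carbon-carbon double bond in one ring-forming event. I want to follow that thought and then check it, item by item.

I start with what is drawn. Partner A is `[CH2:3]=[N+:6]=[N-:8]`, which bears C3, N6 and N8, and partner B is `C/[CH:5]=[CH:4]/C=O`, which bears C4 and C5. The labelled reaction is `[CH2:3]=[N+:6]=[N-:8].C/[CH:5]=[CH:4]/C=O>>C[C@H:5]1[CH2:3][N:6]=[N:8][C@@H:4]1C=O`. C3 is a methylene carbon joined to N6. N6 is joined to N8, the open nitrogen end. C5 carries a methyl group. C4 carries the aldehyde group. In the product, `C[C@H:5]1[CH2:3][N:6]=[N:8][C@@H:4]1C=O`, these atoms share a ring. The bond C3-C5 forms. The bond N8-C4 forms. The double bond C5-C4 drops to a single bond, and so does the double bond C3-N6. That is all I can read without a number.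

Now the forecaster's line of thought. The forecaster reasoned that the carbon end of the three-atom partner should be its nucleophilic end. It reasoned that the carbon remote from the aldehyde group should be the electrophilic end of the enal. The carbon-carbon contact was therefore expected to be the better developed of the two new bonds. The nitrogen end was thought to be the weaker nucleophile, and its contact was expected to stay the longer one. The forecaster thought the methyl group would be a mild obstacle to the approaching carbon, and it reasoned that this should stretch the carbon-carbon distance somewhat and lift the barrier somewhat. The forecaster argued that trading two pi bonds for two sigma bonds should release a good deal of free energy. It concluded that the saddle point should therefore come early, with both new bonds still long. For the barrier, the forecaster assumed a weakly bound complex as the starting point, and it expected a price for locking two molecules into one arrangement.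

That is the forecast. I commit to it and move to the computed structure.

Geometry comes before energy. At the saddle point the reacting atoms form a ring of five atoms, and the aldehyde's carbonyl group is s-cis to the reacting double bond C5-C4. There is a single imaginary frequency of 410i cm-1, which marks a true saddle point. I take the carbon-carbon contact. The optimised structure has C3-C5 measuring 2.11 Å at the transition state. Checked against that length, the forecast of 2.25 Å for C3-C5 is 0.14 Å longer than the calculated value and counts as a hit. For scale, I note C3-C5 measuring 1.54 Å at the product end of the path.

Next the nitrogen-carbon contact. Here I find N8-C4 measuring 2.54 Å at the transition state. The forecast of 2.60 Å for N8-C4 is 0.06 Å longer than the calculated value and counts as a hit. The finished ring shows N8-C4 measuring 1.50 Å at the product end of the path.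

How far have the bonds come? I need a convention: by bond order is meant the Wiberg bond order in the IAO basis, by charge the IAO charge, at B3LYP-D3(BJ)/def2-SVP. By that count, C3-C5 has made 42% of its change in bond order at the transition state, and N8-C4 has made 20% of its change in bond order. One averaged figure helps me place the saddle point: the two forming bonds have made 31% of their change in bond order on average. On the position along the path, the blind forecast that the transition state would be early holds: the saddle point is early.

What does the motion over the saddle look like? C3-C5 makes up 78% of the stretching of the two forming bonds in the imaginary mode. I also ask whether electrons move between the molecules, and partner A has given up 0.19 e of charge at the transition state.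

Now energies. One convention again: energies are given in free energy (low modes after Grimme, 1 M) at ωB97M-V/def2-TZVP//B3LYP-D3(BJ)/def2-SVP in the gas phase, unless something else is named, and a barrier is counted from the complex of the two partners. I look at the far end of the path, where the calculation gives a reaction energy in free energy (low modes after Grimme, 1 M) between the minima at the two ends of the path at ωB97M-V/def2-TZVP//B3LYP-D3(BJ)/def2-SVP in the gas phase that comes to -23.8 kcal/mol. Then a cruder view of the climb, split into parts: the 14.3 kcal/mol of electronic energy to distort partner A, the 10.0 kcal/mol of electronic energy to distort partner B and the electronic interaction energy of -16.5 kcal/mol between them add up to the barrier of 7.8 kcal/mol in electronic energy above the separated molecules at B3LYP-D3(BJ)/def2-SVP in the gas phase.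

That leaves the quantity I was after, the height of the climb. The answer is a barrier of 17.3 kcal/mol in free energy (low modes after Grimme, 1 M) above the complex of the two partners at ωB97M-V/def2-TZVP//B3LYP-D3(BJ)/def2-SVP in the gas phase. As to the barrier, the blind forecast of 23.0 kcal/mol for the barrier in free energy (low modes after Grimme, 1 M) above the complex of the two partners at ωB97M-V/def2-TZVP//B3LYP-D3(BJ)/def2-SVP in the gas phase lies 5.7 kcal/mol over the calculated value.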